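Let us write the step on the board: `FC(F)[CH2:3][OH:9].CC(C)C[C:8](C(F)(F)F)=[O:4]>>FC(F)[CH:3]=[O:9].CC(C)C[C@H:8](C(F)(F)F)[OH:4]`. The forecaster pictured H3 crossing as a hydride from C3 to C8 and H9 crossing as a proton from O9 to O4 in one cyclic arrangement. As drawn, from left to right, this step is an uncatalysed transfer of two hydrogens from an alcohol to a carbonyl group. Partner A is `[OH:9][CH2:3]C(F)F`, which bears C3, H3, H9 and O9, and partner B is `CC(C)C[C:8](=[O:4])C(F)(F)F`, which bears O4 and C8.

We read the drawing slowly. C3 carries the difluoromethyl group, H3 and the hydroxyl oxygen O9 with its H9. C8 carries the trifluoromethyl group and the isobutyl chain, and it is double-bonded to O4. H3-C8 and H9-O4 form, H3-C3 and O9-H9 break, C3-O9 rises to a double bond and C8-O4 drops to a single bond.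

The forecaster reasoned that the trifluoromethyl group would make C8 strongly electrophilic and would ease the arrival of the hydride. The difluoromethyl group should make H3 a worse hydride donor, and it should make H9 more acidic. The fluorines on partner B should make O4 a weaker base. The forecaster concluded that the hydride transfer and the proton transfer would be roughly balanced. It expected a central transition state. The forecaster guessed a length for H3-C8 and for H9-O4 at that point. The forecaster reasoned that a metal-free double transfer would be costly and that the cost of bringing two molecules together would come on top. It guessed a free-energy barrier from all these terms.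

Now we turn to the calculation. Unless something else is named, an energy here is a free energy (harmonic, 1 atm) at ωB97X-D/def2-SVP on geometries from B3LYP-D3(BJ)/def2-SVP in the gas phase and a barrier is counted from the separated molecules. Across the two sides of the step stands a reaction energy of 4.1 kcal/mol in free energy (harmonic, 1 atm) between the separate, relaxed molecules of the two sides at ωB97X-D/def2-SVP//B3LYP-D3(BJ)/def2-SVP in the gas phase. The climb comes out as a 36.3 kcal/mol barrier in free energy (harmonic, 1 atm) above the separated molecules at ωB97X-D/def2-SVP//B3LYP-D3(BJ)/def2-SVP in the gas phase. The blind forecast of 39.0 kcal/mol for the barrier in free energy (harmonic, 1 atm) above the separated molecules at ωB97X-D/def2-SVP//B3LYP-D3(BJ)/def2-SVP in the gas phase turned out 2.7 kcal/mol too high.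

Next we go to the geometry. For the forming bond to C8 we set two lengths side by side: H3-C8 measuring 1.11 Å at the product end of the path and H3-C8 measuring 1.35 Å at the transition state. The forecast of 1.40 Å for H3-C8 turned out 0.05 Å too long, which counts as a hit. The new bond to O4 comes next, with H9-O4 measuring 0.97 Å at the product end of the path and H9-O4 measuring 1.18 Å at the transition state. On the oxygen side, the forecast of 1.25 Å for H9-O4 turned out 0.07 Å too long, which counts as a hit. The two bonds that break start from H3-C3 measuring 1.11 Å at the reactant end of the path and O9-H9 measuring 0.98 Å. In the optimised structure partner A has H3-C3 measuring 1.34 Å at the transition state and O9-H9 measuring 1.20 Å.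

The bond orders are of Wiberg's kind, in the IAO basis and the charges are IAO charges, at B3LYP-D3(BJ)/def2-SVP. With that on the board we ask how far each bond has come. The bond order of H3-C8 at the transition state, 0.45, and that of H9-O4, 0.45, are about the same. The bond order of H3-C3 at the transition state, 0.46, and that of O9-H9, 0.42, are about the same. The two carbon-oxygen bonds show a C3-O9 bond order of 1.34 at the transition state and a C8-O4 bond order of 1.30. In the frontier orbitals, the gap from the HOMO of partner A to the LUMO of partner B at B3LYP-D3(BJ)/def2-SVP, 6.3 eV, is smaller than the gap from the HOMO of partner B to the LUMO of partner A at B3LYP-D3(BJ)/def2-SVP, 8.6 eV. Charge moves between the partners as well: partner A has given up 0.21 e of charge at the transition state, and partner B has taken up 0.21 e of charge at the transition state. On average the four forming and breaking bonds stand at 51% of their change in bond order at the transition state, and at the transition state, H3-C8, H9-O4, H3-C3 and O9-H9 are about equally far along. Along the path the bonds change in one stage. Along the path H9-O4 and H3-C8 change together. The blind forecast that the transition state would be central holds: the transition state is central.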